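The bonds at stake stand in this drawing, `CN(C)C(=O)[C@@]1(C)C[C@:1]2(C)[N:3]=[N:6][C@H:5]1[N:2]=[N:8]2>>CN(C)C(=O)[C@@]1(C)C[C:1](C)=[N:3][N:6]=[CH:5]1.[N:2]#[N:8]`, and we read them off from the labels. Two bonds have to break, C1-N8 and N2-C5, and no bond forms between atoms that were apart. On the left we have a bicyclic reactant with C1 and C5 as bridgeheads. Three bridges join them: N3 and N6, then N8 and N2, and a two-carbon bridge made of a methylene and the quaternary carbon that carries a methyl and the dimethylamide group. The pair N2 and N8 leaves as dinitrogen. A six-membered ring remains, made of C1, N3, N6, C5 and the two carbons of that third bridge. In this ring C1-N3 rises to a double bond, C5-N6 rises to a double bond, and N6-N3 drops to a single bond, while outside it N2-N8 rises to a triple bond. The step drawn here, read from left to right, is a retro-Diels-Alder loss of dinitrogen from the bicyclic adduct of an azine and an alkene.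

We optimise the saddle point and the minima on both sides at B3LYP-D3(BJ)/def2-SVP, and each other level here is a single point on those geometries. How high does the saddle point stand above the reactant? How far does that number differ from one level to the next? And what does each level make of the energy between the two sides?

Before we write any number, we fix the convention: energies are given in electronic energy at B3LYP-D3(BJ)/def2-SVP in the gas phase, unless something else is named, and a barrier is counted from the reactant at its lowest located minimum. We take the shifts from the geometry's own level ahead of the barriers, one single point at a time. The level to start with carries the same functional name and another basis set. In electronic energy in the gas phase, the change from B3LYP-D3(BJ)/def2-SVP to B3LYP-D3(BJ)/6-31G(d)//B3LYP-D3(BJ)/def2-SVP moves the barrier, counted from the reactant at its lowest located minimum, by 0.1 kcal/mol, which counts as about the same. The next level keeps that basis set under a new functional name. In electronic energy in the gas phase, the change from B3LYP-D3(BJ)/def2-SVP to M06-2X/6-31G(d)//B3LYP-D3(BJ)/def2-SVP raises the barrier, counted from the reactant at its lowest located minimum, by 2.4 kcal/mol. The third level keeps that name and changes the basis set. In electronic energy in the gas phase, the change from B3LYP-D3(BJ)/def2-SVP to M06-2X/def2-TZVP//B3LYP-D3(BJ)/def2-SVP raises the barrier, counted from the reactant at its lowest located minimum, by 1.5 kcal/mol. Two further functional names share the basis set of the third level, and we take them in turn. In electronic energy in the gas phase, the change from B3LYP-D3(BJ)/def2-SVP to PBE0-D3(BJ)/def2-TZVP//B3LYP-D3(BJ)/def2-SVP raises the barrier, counted from the reactant at its lowest located minimum, by 2.4 kcal/mol. Now the remaining name on our list. In electronic energy in the gas phase, the change from B3LYP-D3(BJ)/def2-SVP to ωB97M-V/def2-TZVP//B3LYP-D3(BJ)/def2-SVP raises the barrier, counted from the reactant at its lowest located minimum, by 2.8 kcal/mol.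

How high, then, is the saddle point at each of these levels? In the calculation, the barrier in electronic energy above the reactant at its lowest located minimum in the gas phase, always with the saddle point and the minima on both sides as optimised at B3LYP-D3(BJ)/def2-SVP, comes to 9.6 kcal/mol at B3LYP-D3(BJ)/def2-SVP, 9.4 kcal/mol at B3LYP-D3(BJ)/6-31G(d), 12.0 kcal/mol at M06-2X/6-31G(d), 11.1 kcal/mol at M06-2X/def2-TZVP, 12.0 kcal/mol at PBE0-D3(BJ)/def2-TZVP and 12.4 kcal/mol at ωB97M-V/def2-TZVP.

Now the separate molecules, with the bicyclic reactant on one side and the six-membered ring and dinitrogen on the other. We start from a reaction energy in electronic energy between the separate, relaxed molecules of the two sides at B3LYP-D3(BJ)/def2-SVP in the gas phase that comes to -36.9 kcal/mol. Beside it we write a reaction energy in electronic energy between the separate, relaxed molecules of the two sides at B3LYP-D3(BJ)/6-31G(d)//B3LYP-D3(BJ)/def2-SVP in the gas phase that comes to -35.2 kcal/mol. The board then takes a reaction energy in electronic energy between the separate, relaxed molecules of the two sides at M06-2X/6-31G(d)//B3LYP-D3(BJ)/def2-SVP in the gas phase that comes to -37.2 kcal/mol. Under that entry stands a reaction energy in electronic energy between the separate, relaxed molecules of the two sides at M06-2X/def2-TZVP//B3LYP-D3(BJ)/def2-SVP in the gas phase that comes to -43.1 kcal/mol. Next we have a reaction energy in electronic energy between the separate, relaxed molecules of the two sides at PBE0-D3(BJ)/def2-TZVP//B3LYP-D3(BJ)/def2-SVP in the gas phase that comes to -32.6 kcal/mol. The list closes with a reaction energy in electronic energy between the separate, relaxed molecules of the two sides at ωB97M-V/def2-TZVP//B3LYP-D3(BJ)/def2-SVP in the gas phase that comes to -40.6 kcal/mol.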